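The diene `C/[CH:8]=[CH:7]/[CH:5]=[CH2:2]` carries a methyl group on C8, while C2 at its other terminus is a bare methylene end. The aldehyde `Brc1ccc(C[CH:1]=[O:3])cc1` has a hydrogen and a methylene on C1, and that methylene bears the 4-bromophenyl group. In the other member, the aldehyde `COCC[CH:1]=[O:3]` has the same methylene on C1, and there it bears a methoxymethyl group. The varied group is bonded to no reacting atom: it stands on the atom next to C1.

Which bonds have to change? The reaction as drawn is `C/[CH:8]=[CH:7]/[CH:5]=[CH2:2].Brc1ccc(C[CH:1]=[O:3])cc1>>C[C@H:8]1[CH:7]=[CH:5][CH2:2][O:3][C@H:1]1Cc1ccc(Br)cc1`, and the other member follows the same labels. Two bonds form: C8-C1 forms and C2-O3 forms. C7-C5 rises to a double bond. C8-C7 drops to a single bond, C5-C2 drops to a single bond and C1-O3 drops to a single bond. The reacting atoms form a ring of six atoms at the endo transition state of each member.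

What might a group at that distance do? The forecaster reasoned that the aryl ring with its bromine would withdraw electrons inductively through the methylene. That withdrawal should make C1 slightly more electrophilic and should lower the carbonyl acceptor orbital. The forecaster also expected the flat ring to make close contact with the diene, and it thought the methoxymethyl chain would offer less surface for such contact. Both effects should point the same way. The forecaster expected the 4-bromophenyl member to have the lower barrier, and it guessed a figure for the gap.

Unless something else is named, barriers are counted from the separated molecules and given in electronic energy, in the gas phase, at ωB97M-V/def2-TZVP//B3LYP-D3(BJ)/def2-SVP. Concerning the order of the two members, the blind forecast that the 4-bromophenyl member would have the lower barrier holds: the barrier in electronic energy above the separated molecules at ωB97M-V/def2-TZVP//B3LYP-D3(BJ)/def2-SVP in the gas phase for the 4-bromophenyl member, 24.3 kcal/mol, is lower than that for the methoxymethyl member, 28.2 kcal/mol. The blind forecast of 1.5 kcal/mol for the gap by which the 4-bromophenyl member would lie below the other, both barriers taken in electronic energy above the separated molecules at ωB97M-V/def2-TZVP//B3LYP-D3(BJ)/def2-SVP in the gas phase, came out 2.4 kcal/mol too small.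

What does the exchange of the group do to the barrier? The barrier in electronic energy above the separated molecules at ωB97M-V/def2-TZVP//B3LYP-D3(BJ)/def2-SVP in the gas phase of the methoxymethyl member lies 3.9 kcal/mol above that of the 4-bromophenyl member.

What do the two new bonds look like at each transition state? Bond orders are Wiberg bond orders in the IAO basis, at B3LYP-D3(BJ)/def2-SVP. The two members are about the same in the C8-C1 distance, the C2-O3 distance, the share of its change in bond order that C8-C1 has made and the share of its change in bond order that C2-O3 has made, all at the transition state. The transition state is central in both members.

Where does the step end? The reaction energy in electronic energy between the separate, relaxed molecules of the two sides at ωB97M-V/def2-TZVP//B3LYP-D3(BJ)/def2-SVP in the gas phase for the 4-bromophenyl member, -26.9 kcal/mol, and that for the methoxymethyl member, -26.1 kcal/mol, are about the same.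

What do the two barriers come to at the other level named above? The barrier in electronic energy above the separated molecules at B3LYP-D3(BJ)/def2-SVP in the gas phase for the methoxymethyl member, 23.2 kcal/mol, is higher than that for the 4-bromophenyl member, 17.6 kcal/mol.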